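The reactant `C/C(=N\O)[C@H]1[CH2:4][O:5]1` is a three-membered ring of two carbons and one oxygen. One ring carbon carries the oxime-bearing side chain, a carbon with a methyl group and a double bond to a nitrogen that holds a hydroxyl group. The other ring carbon, C4, is a methylene carbon bonded to the ring oxygen O5 and to two hydrogens, H4a and H4b. The labelled reaction is `C/C(=N\O)[C@@H]1[O:5][CH2:4]1>>C/C(=N\O)[C@@H]1[O+:5]=[C-:4]1.[H][H]`. Both hydrogens leave the same carbon: C4-H4a breaks, C4-H4b breaks, and H4a-H4b forms, so that dihydrogen `[H][H]` is released. The ring product `C/C(=N\O)[C@H]1[C-:4]=[O+:5]1` is drawn with a negative formal charge on C4 and a positive one on O5, and the C4-O5 bond rises to a double bond. The three reacting atoms C4, H4a and H4b form a three-membered ring at the transition state.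

From the structures alone, a forecaster expected a very costly step. The forecaster reasoned that two strong bonds to hydrogen are given up on one carbon while only the bond between the hydrogens and an unstable divalent carbon are gained. It reasoned that lone-pair donation from O5 would ease the cost somewhat, and that the small ring with an inner double bond would pull the other way. The forecaster pictured an unsymmetrical motion in which H4b would move out from C4 while H4a would swing across to meet it, so that the bond between the hydrogens should form afterwards. The forecaster argued that so costly a reaction should have a transition state close to the product in shape. It expected no intermediate and a single saddle on the way.

For what comes next, energies are given in electronic energy at B3LYP-D3(BJ)/def2-SVP in the gas phase, unless something else is named, and a barrier is counted from the minimum at the reactant end of the path, and by bond order is meant the Wiberg bond order in the IAO basis. The place to look at the start of the stretch is the triangle of C4 and its two hydrogens, where the two bonds to carbon can be compared with each other: at 6% of the stretch of the path in which the bonds change the electronic energy at B3LYP-D3(BJ)/def2-SVP in the gas phase is 76.5 kcal/mol above the minimum at the reactant end of the path, with H4a-H4b at 1.37 Å (bond order 0.03), C4-H4a at 1.46 Å (0.83), C4-H4b at 1.10 Å (0.88). The next question is where the top of the path lies. The calculation places it so that the transition state lies at 29% of the stretch of the path in which the bonds change. The climb to it comes out as a barrier of 92.7 kcal/mol in electronic energy above the minimum at the reactant end of the path at B3LYP-D3(BJ)/def2-SVP in the gas phase. A single-point energy on the same geometry gives a barrier of 96.4 kcal/mol in electronic energy above the minimum at the reactant end of the path at ωB97M-V/def2-TZVP//B3LYP-D3(BJ)/def2-SVP in the gas phase. On the height, the blind forecast of 90.0 kcal/mol for the barrier in electronic energy above the minimum at the reactant end of the path at B3LYP-D3(BJ)/def2-SVP in the gas phase came out 2.7 kcal/mol too low. On the position of the saddle, the blind forecast that the transition state would be late does not hold: judged by how far the bond changes have come, the transition state is early.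

Beyond the saddle, the quantity to watch is the distance between the two hydrogens set against the two distances to C4. In the middle of the stretch, at 50% of the stretch of the path in which the bonds change the electronic energy at B3LYP-D3(BJ)/def2-SVP in the gas phase is 85.9 kcal/mol above the minimum at the reactant end of the path, with H4a-H4b at 0.84 Å (bond order 0.61), C4-H4a at 1.96 Å (0.31), C4-H4b at 1.40 Å (0.36). How do the three changes stand relative to one another? The calculation finds that C4-H4a reaches half of its change at 38% of the stretch of the path in which the bonds change, that C4-H4b reaches half of its change at 42% of that stretch, and that H4a-H4b reaches half of its change at 43% of that stretch. At the saddle itself, C4-H4b and H4a-H4b are about equally far along at the transition state. On the sequence, the blind forecast that C4-H4b would change before H4a-H4b along the path stays open: the calculation does not settle it. On the form of the path, the forecast that the path would run in one stage holds: the path runs in one stage.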